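Let us put the two drawings side by side on the board, and begin with what the forecaster thought on seeing them. The forecaster pictured the step as an exchange of two neighbours. It reasoned that the methylamino group and the hydroxyl oxygen would swap places across the bond between the two carbons, in one ring of four atoms that all share partial bonds.

What we can read off the drawings ourselves is this. The reactant is `C[NH:9][CH:4](O)[C:6](=O)[OH:5]` and the product is `C[NH:9][C:6](=O)[CH:4](O)[OH:5]`. In the reactant N9 is bonded to C4 and O5 is bonded to C6. In the product N9 is bonded to C6 and O5 is bonded to C4. N9-C6 forms and C4-O5 forms, while C6-O5 breaks and C4-N9 breaks. The four reacting atoms make a ring of four atoms at the transition state, and the product side is one molecule.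

Now the forecaster's reasoning toward a barrier. The forecaster argued that such a four-centre arrangement should be demanding, with two bonds partly broken and two partly formed at once. It thought that the lone pairs on nitrogen and oxygen would help by bridging the two carbons. It also expected the carbonyl on C6 to make that carbon receptive to the nitrogen. The forecaster concluded that the cost of the small ring should outweigh these aids.

On the look of the transition state, the forecaster reasoned that the step should have little driving force and that the exchange of partners should be symmetric. It therefore expected a central transition state. It expected the two bonds at C4 to be stretched to alike, intermediate lengths, and it guessed that the bond to nitrogen would be the shorter of the two because it judged nitrogen the better bridging atom.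

We turn to the calculation, geometry first. The saddle point shows lengths of 1.47 Å for N9-C6 and 2.19 Å for C4-O5 and 1.56 Å for C6-O5 and 2.31 Å for C4-N9 at the transition state. The guess that the bond to nitrogen would be the shorter of the two at C4 does not hold. For the electronic side we need a convention: the charges are IAO charges and the bond orders are of Wiberg's kind, in the IAO basis, at B3LYP-D3(BJ)/def2-SVP on the data set's geometries. At C4 the calculation gives a bond order of 0.18 for C4-N9 at the transition state and a bond order of 0.21 for C4-O5. At C6 it gives a bond order of 0.89 for N9-C6 and a bond order of 0.66 for C6-O5. On how far the set of four has come: the four forming and breaking bonds have made 54% of their change in bond order on average.

Now we need energies, and here too a convention: the level is B3LYP-D3/TZVP in the gas phase and the energies are given in electronic energy, unless something else is named; a barrier is counted from the reactant as the data set optimised it on its own. The energies are the RGD1 data set's own, at B3LYP-D3/TZVP; the set assigned the saddle point to this reaction with a trained classifier and reports no path followed from it at a DFT level; bond orders and charges are ours, at B3LYP-D3(BJ)/def2-SVP on the data set's geometries. For the forward direction the calculation gives a barrier of 73.5 kcal/mol in electronic energy at B3LYP-D3/TZVP in the gas phase (above the reactant as the data set optimised it on its own). Between the two sides it gives a -5.0 kcal/mol reaction energy in electronic energy at B3LYP-D3/TZVP in the gas phase (between the molecules of the two sides, each as the data set optimised it on its own). For the way back it gives a reverse barrier of 78.4 kcal/mol in electronic energy at B3LYP-D3/TZVP in the gas phase (above the product as the data set optimised it on its own).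

That leaves the verdicts, item by item. On the height: the blind forecast of 55.0 kcal/mol for the barrier in electronic energy at B3LYP-D3/TZVP in the gas phase (above the reactant as the data set optimised it on its own) came out 18.5 kcal/mol too low. On the position of the saddle point: the blind forecast that the transition state would be central holds: this is a central transition state. On the forming bond at C4: the blind forecast of 2.00 Å for C4-O5 at the transition state came out 0.19 Å too short. On the breaking bond at C4: the forecast of 1.95 Å for C4-N9 came out 0.36 Å too short.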